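`CO[C-:4]([CH:2]=[CH2:6])[N+:1]#[C:8]C>>CO[C:4]1=[CH:2][CH2:6][C:8](C)=[N:1]1`

`C[C-:4]([CH:2]=[CH2:6])[N+:1]#[C:8]C>>C[C:4]1=[CH:2][CH2:6][C:8](C)=[N:1]1`

As drawn, from left to right, either reaction is a 1,5-electrocyclisation of a C-vinyl nitrile ylide.

One change separates the two structures: C4 carries a methoxy group in the methoxy member and a methyl group in the methyl member. Each reactant is an open chain with formal charges on two neighbouring atoms, minus on C4 and plus on N1. From C4 a vinyl unit runs through C2 to the terminal C6, and N1 is joined to C8, which bears a methyl group in both members. In both members one bond forms, C8-C6, and none breaks. C2-C6 drops to a single bond, N1-C8 drops from a triple to a double bond and C4-C2 rises to a double bond. The changed group stands further off from the new bond: C4 is bonded to neither C8 nor C6, and its neighbours C2 and N1 are each bonded to one end of it. Each product is a neutral five-membered ring of N1, C4, C2, C6 and C8, with the varied group still on C4.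

The barriers are given in electronic energy, all of them at B3LYP-D3(BJ)/def2-SVP; either member's barrier starts from the reactant at its lowest located minimum; at 1.0 kcal/mol or less a gap counts as too close to call; both media use one set of geometries, optimised in the gas phase.

The methoxy member's barrier stands at 10.1 kcal/mol and the methyl member's at 13.3 kcal/mol in the gas phase, a gap of 3.2 kcal/mol with the methoxy member as the lower.

In a conductor-like polarizable continuum model of acetonitrile the barrier is 9.9 kcal/mol for the methoxy member and 12.8 kcal/mol for the methyl member; the gap is 2.9 kcal/mol, and the lower barrier is the methoxy member's.

The methoxy member's barrier moves by -0.2 kcal/mol from the gas phase to the conductor-like model of acetonitrile, the methyl member's by -0.5 kcal/mol: the gap (the methyl member's barrier less the methoxy member's) goes from +3.2 kcal/mol to +2.9 kcal/mol and so moves by 0.3 kcal/mol.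

With 112 pairs of 98 reactions of this class counted, the same change of medium moves a barrier by 0.3 kcal/mol in the median and a pair's gap by 0.3 kcal/mol, sizes without sign; eight of ten gaps move by 0.5 kcal/mol or less; counted over the 57 pairs whose gap is called in the gas phase: the same order in the conductor-like model of acetonitrile in 48, the other order in none, too close to call in 9; the count takes in this pair too.

With a further pair of the class in view, the gap in the gas phase stands for the gap in the conductor-like model of acetonitrile, give or take 0.5 kcal/mol in eight cases of ten; the barriers themselves move no further in this class: 0.3 kcal/mol in the median against 0.3 kcal/mol; these numbers leave aside how near the continuum model comes to the truth.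

The gap of this pair moves by 0.3 kcal/mol, which lies within the 0.5 kcal/mol that covers eight cases of ten; the methoxy member has the lower barrier in the gas phase and in the conductor-like model of acetonitrile alike: the order holds.

How often such an estimate holds was counted on some computed cases of the class; for further cases it may hold less often.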